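In `CS[c:1]1o[cH:7][cH:8][cH:4]1.Fc1cc(F)cc([CH:9]=[O:6])c1>>CS[C@@:1]12O[C@@H:7]([CH:8]=[CH:4]1)[C@H:9](c1cc(F)cc(F)c1)[O:6]2`, a methylthio group sits on C1 of the furan ring, next to the ring oxygen, and C7, on the other side of that oxygen, carries a hydrogen. The aldehyde carbon C9 bears a hydrogen and a benzene ring with two fluorine atoms, and O6 is its carbonyl oxygen.

Which bonds must change? Two bonds form: C7-C9 joins the furan carbon to the aldehyde carbon, and C1-O6 joins the sulfur-bearing carbon to the carbonyl oxygen. C9-O6 drops to a single bond. C7-C8 drops to a single bond, and so does C4-C1. C8-C4 rises to a double bond.

As drawn, from left to right, this step is a hetero-Diels-Alder reaction of a diene with a heterodienophile.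

Where does the geometry come from? The saddle point and the minima on both sides were optimised at B3LYP-D3(BJ)/def2-SVP, and every other level here is a single point on those geometries. At the saddle point the reacting atoms form a ring of six atoms, and the shape is exo.

How high is the barrier at each level, how far does each single point stand from the geometry's own level, and what becomes of the reaction energy? The setting, unless another is named: electronic energy, B3LYP-D3(BJ)/def2-SVP, the gas phase, with a barrier measured from the separated molecules.

What does a change of level do to the barrier? Three of the single points share one basis set. In the calculation, set against B3LYP-D3(BJ)/def2-SVP, B3LYP/6-31G(d)//B3LYP-D3(BJ)/def2-SVP raises the barrier, counted from the separated molecules, by 7.3 kcal/mol; both barriers are in electronic energy in the gas phase. On the next of them, set against B3LYP-D3(BJ)/def2-SVP, B3LYP-D3(BJ)/6-31G(d)//B3LYP-D3(BJ)/def2-SVP lowers the barrier, counted from the separated molecules, by 1.2 kcal/mol; both barriers are in electronic energy in the gas phase. On the third, set against B3LYP-D3(BJ)/def2-SVP, M06-2X/6-31G(d)//B3LYP-D3(BJ)/def2-SVP moves the barrier, counted from the separated molecules, by 0.8 kcal/mol: the two values count as about the same; both barriers are in electronic energy in the gas phase.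

The remaining two single points share one functional and differ in basis set. Of these, set against B3LYP-D3(BJ)/def2-SVP, ωB97X-D/def2-SVP//B3LYP-D3(BJ)/def2-SVP moves the barrier, counted from the separated molecules, by 1.0 kcal/mol: the two values count as about the same; both barriers are in electronic energy in the gas phase. On the second of them, set against B3LYP-D3(BJ)/def2-SVP, ωB97X-D/def2-TZVP//B3LYP-D3(BJ)/def2-SVP raises the barrier, counted from the separated molecules, by 4.4 kcal/mol; both barriers are in electronic energy in the gas phase.

What are the barriers themselves, in the same order of levels? Level after level on the same structures (the saddle point and the minima on both sides, from B3LYP-D3(BJ)/def2-SVP), the barrier in electronic energy above the separated molecules in the gas phase reads 20.7 kcal/mol at B3LYP-D3(BJ)/def2-SVP, 28.0 kcal/mol at B3LYP/6-31G(d), 19.5 kcal/mol at B3LYP-D3(BJ)/6-31G(d), 19.9 kcal/mol at M06-2X/6-31G(d), 21.7 kcal/mol at ωB97X-D/def2-SVP and 25.1 kcal/mol at ωB97X-D/def2-TZVP.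

And the reaction energies? The calculation opens with a reaction energy that comes to 7.8 kcal/mol between the separate, relaxed molecules of the two sides, in electronic energy at B3LYP-D3(BJ)/def2-SVP in the gas phase. Next comes a reaction energy that comes to 13.7 kcal/mol between the separate, relaxed molecules of the two sides, in electronic energy at B3LYP/6-31G(d)//B3LYP-D3(BJ)/def2-SVP in the gas phase. After it stands a reaction energy that comes to 5.6 kcal/mol between the separate, relaxed molecules of the two sides, in electronic energy at B3LYP-D3(BJ)/6-31G(d)//B3LYP-D3(BJ)/def2-SVP in the gas phase. The third single point brings a reaction energy that comes to -0.4 kcal/mol between the separate, relaxed molecules of the two sides, in electronic energy at M06-2X/6-31G(d)//B3LYP-D3(BJ)/def2-SVP in the gas phase. Then there is a reaction energy that comes to 3.2 kcal/mol between the separate, relaxed molecules of the two sides, in electronic energy at ωB97X-D/def2-SVP//B3LYP-D3(BJ)/def2-SVP in the gas phase. Finally there is a reaction energy that comes to 7.4 kcal/mol between the separate, relaxed molecules of the two sides, in electronic energy at ωB97X-D/def2-TZVP//B3LYP-D3(BJ)/def2-SVP in the gas phase.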